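Three groups share one nitrogen in the starting imide, an acetyl group, a formyl group and a methyl group: `C[C:6](=[O:5])[N:4](C=O)[CH3:1]>>C/[C:6]([O:5][CH3:1])=[N:4]\C=O`. A carbon-oxygen bond forms, a carbon-nitrogen bond breaks, a carbon-nitrogen single bond becomes a double bond and a carbon-oxygen double bond becomes a single bond: this pattern the step shares with the other members of its class, steps that start from one molecule, all from two public data sets, all recomputed alike. Of a structure only the changing bonds, and which of them have an atom in common, decide on membership; 10 non-hydrogen atoms is the largest member's size.

Both molecules are drawn as open chains, with no ring in either. N4 is the central nitrogen of the reactant, and it carries three carbons: the methyl carbon C1, the acetyl carbonyl carbon C6 and the formyl carbon. That formyl carbon has its own double bond to oxygen and a hydrogen, and it stands right next to the reacting atoms. C6 carries a methyl group of its own, the double bond to O5 and the single bond to N4. O5 is a carbonyl oxygen with C6 as its one neighbour. C1 is a plain methyl group, with three hydrogens and N4 as its one heavy neighbour. The methyl group changes place: C1-N4 breaks and C1-O5 forms. N4 and O5 are both bonded to C6, and the methyl carbon passes from the one to the other. N4-C6 rises to a double bond, and C6-O5 drops to a single bond. At the saddle point, C1, N4, C6 and O5 form a ring of four atoms. The product is an imidate: O5 now bears the methyl group, and N4 bears the formyl group as its one substituent beside C6.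

Counted from the minimum at the reactant end of the path: electronic energies, gas phase, geometries from B3LYP-D3(BJ)/def2-SVP throughout. The barrier of this step: 78.7 kcal/mol at M06-2X/def2-TZVP; 74.7 kcal/mol at ωB97M-V/def2-TZVP; the move, -4.0 kcal/mol. The class's own record, 122 steps computed alike: a median move of -2.3 kcal/mol, eight of ten from -3.6 kcal/mol to -1.6 kcal/mol: this step lies under the lower end of that span. The barrier at ωB97M-V/def2-TZVP of a next step computed alike is estimated by its barrier at M06-2X/def2-TZVP with the class's median added, give or take 1.3 kcal/mol: eight of ten or more of the counted steps lay inside. Taken as it is, this step's barrier at M06-2X/def2-TZVP misses the one at ωB97M-V/def2-TZVP by 4.0 kcal/mol; with the median added it reads 76.4 kcal/mol and misses by 1.7 kcal/mol: outside the allowance. This step is itself among the 122 steps counted.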